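Which bonds have to be made and broken in `CN(C)C(=O)[CH:1]=[N+:7]=[N-:4].C[C:2]#[C:8]Br>>CN(C)C(=O)[C@H:1]1[N:7]=[N:4][C:8](Br)=[C:2]1C`, and what does each side of this step consist of? As drawn, from left to right, this step is a 1,3-dipolar cycloaddition of a diazo compound to an alkyne. Two bonds have to be made, C1-C2 and N4-C8, and no pair of drawn neighbours is parted outright. C1-N7 drops to a single bond, and the triple bond C2-C8 of the alkyne stands as a double bond in the product. On the left, `CN(C)C(=O)[CH:1]=[N+:7]=[N-:4]` is the diazo compound: C1 bears one hydrogen and a dimethylamide group, attached through its carbonyl carbon, and is double-bonded to N7, which carries a formal positive charge, while the terminal N4 carries a formal negative charge. Its partner `C[C:2]#[C:8]Br` is the alkyne, with a methyl group on C2 and a bromine atom on C8. The new bonds join C1 to the methyl-bearing C2, and N4 to the bromine-bearing C8. On the right, `C[C:2]1=[C:8](Br)[N:4]=[N:7][C@@H:1]1C(=O)N(C)C` is one neutral molecule, a five-membered ring of C1, C2, C8, N4 and N7 with no formal charges. In that ring, C1 is a stereocentre, its four neighbours being hydrogen, the carbonyl carbon, C2 and N7.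

Only the level of the energy changes: the geometries are those of B3LYP-D3(BJ)/def2-SVP; by reaction energy is meant the difference between the separate, relaxed molecules of the two sides; the comparison is of electronic energies in the gas phase. This step's reaction energy reads -45.4 kcal/mol at B3LYP/def2-SVP and -53.5 kcal/mol at B3LYP-D3(BJ)/def2-SVP, a shift of -8.1 kcal/mol. Over 479 counted steps of this class, shifts run from -9.5 kcal/mol to -5.5 kcal/mol in eight cases of ten, with a median of -7.3 kcal/mol; this step, one of those counted, lies inside that span. With a further step of this class in hand, take 7.3 kcal/mol off its reaction energy at B3LYP/def2-SVP to estimate the one at B3LYP-D3(BJ)/def2-SVP, with a margin of 2.2 kcal/mol, as far as that span reaches from the median; that margin is on the change of level alone. This step by the rule: -45.4 kcal/mol less 7.3 kcal/mol comes to -52.7 kcal/mol; the value computed at B3LYP-D3(BJ)/def2-SVP is -53.5 kcal/mol, a gap of 0.8 kcal/mol, inside the margin.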